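On seeing the structures, the forecaster thought of the ring and its weak nitrogen-oxygen bond. The step in question is `COc1ccc(-c2cc[c:6](-[c:5]3[n:4][o:9][c:2](=O)[o:3]3)cn2)cc1>>COc1ccc(-c2cc[c:6]([N:4]=[C:5]=[O:3])cn2)cc1.O=[C:2]=[O:9]`. The step drawn here, read from left to right, is a loss of carbon dioxide from a dioxazolone to an isocyanate (the Lossen type).

On the left, a five-membered ring of C5, N4, O9, C2 and O3 hangs from C6 of a pyridine, and C2 carries a carbonyl oxygen. A methoxyphenyl group stands elsewhere on the pyridine. On the right, N4 sits on C6 in the isocyanate, and C2 and O9 have left as part of carbon dioxide. The new bond is C6-N4, while C6-C5, N4-O9 and C2-O3 break.

The forecaster reasoned that N4-O9 would be the trigger for the whole change. It expected this bond to be stretched past a bonding distance and still unsevered at the transition state, because the nitrogen would need the incoming carbon to make up for its loss of electrons. The move of C6 was thought to trail that stretching. The new C6-N4 bond should be long at that point, with C6 bridging C5 and N4.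

For the height of the barrier, the forecaster judged the pyridine ring a somewhat electron-poor migrating group that would give no acceleration. It expected only a small assist from the remote methoxyphenyl group. The barrier should be that of a thermal rearrangement needing heat, tempered by the pull of releasing carbon dioxide and forming the isocyanate. The forecaster concluded that the transition state would be central, with bond breaking well on its way, bond making incomplete and the products much lower in energy.

Now to the calculation, starting with the ring as drawn. The reactant end has an N4-O9 distance of 1.41 Å at the reactant end of the path, beside a C2-O3 distance of 1.38 Å and a C6-C5 distance of 1.45 Å. The optimised saddle point has an N4-O9 distance of 1.95 Å at the transition state. The forecast of 1.95 Å for N4-O9 was exactly right, which counts as a hit.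

The bond being made ends up with a C6-N4 distance of 1.39 Å at the product end of the path, and the saddle point holds a C6-N4 distance of 2.13 Å at the transition state. The forecast of 2.05 Å for C6-N4 was 0.08 Å too short, which counts as a hit. The remaining two drawn bonds appear in that same structure with a C6-C5 distance of 1.52 Å and a C2-O3 distance of 2.06 Å.

The height of the pass is the next question. Barriers are counted from the reactant at its lowest located minimum; unless something else is named they are given in electronic energy, in the gas phase, at PBE0-D3(BJ)/def2-TZVP//B3LYP-D3(BJ)/def2-SVP. For the step as a whole, the calculation has a reaction energy in electronic energy between the separate, relaxed molecules of the two sides at PBE0-D3(BJ)/def2-TZVP//B3LYP-D3(BJ)/def2-SVP in the gas phase that comes to -36.3 kcal/mol. The climb to the saddle point comes out as a barrier in electronic energy above the reactant at its lowest located minimum at PBE0-D3(BJ)/def2-TZVP//B3LYP-D3(BJ)/def2-SVP in the gas phase that comes to 46.1 kcal/mol. The blind forecast of 33.0 kcal/mol for the barrier in electronic energy above the reactant at its lowest located minimum at PBE0-D3(BJ)/def2-TZVP//B3LYP-D3(BJ)/def2-SVP in the gas phase was 13.1 kcal/mol too low.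

What remains is the look of the saddle point. By bond order is meant the Wiberg bond order in the IAO basis, by charge the IAO charge, at B3LYP-D3(BJ)/def2-SVP. Around the oxygens of the ring, the structure has an N4-O9 bond order of 0.34 at the transition state and a C2-O3 bond order of 0.23. At C6, the two bonds that matter show a C6-N4 bond order of 0.18 and a C6-C5 bond order of 0.86. Inside the ring, the calculation also shows a C5-O3 bond order of 1.47 and an O9-C2 bond order of 1.66.

On the oxygen that ends up in the isocyanate, a charge of -0.30 e on O3 at the reactant end of the path stands beside a charge of -0.46 e on O3 at the transition state. On the oxygen that leaves with carbon dioxide, a charge of -0.21 e on O9 at the reactant end of the path stands beside a charge of -0.31 e on O9 at the transition state.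

How far has each bond come? N4-O9 has covered 66% of the way to its product bond order. C2-O3 has covered 76% of the way to its product bond order. C6-N4 has covered 16% of the way to its product bond order, and C6-C5 has covered 20% of the way to its product bond order. Over the whole set, the four forming and breaking bonds have made 45% of their change in bond order on average. The saddle point carries a synchronicity of 0.60 at the transition state, and the path runs in one stage. The blind forecast that the transition state would be central holds: the saddle point is central.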